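`C[C:1]#[N+:9][N-:2]/[CH:4]=[N:3]/c1ccc(Cl)cc1`

We have one new bond to make, C1-N3, and the drawing marks none that breaks: `C[C:1]#[N+:9][N-:2]/[CH:4]=[N:3]/c1ccc(Cl)cc1>>C[c:1]1[n:9][n:2][cH:4][n:3]1-c1ccc(Cl)cc1`. On the left we have an open chain. C1 carries the methyl group and is triple-bonded to N9, N9 carries the formal plus charge and is bonded to N2, and N2 carries the formal minus charge. N2 is bonded to C4, and C4 is double-bonded to N3, which holds the chlorophenyl group. On the right these five atoms form a ring, and the formal charges are gone. C1 keeps its methyl group and N3 keeps its chlorophenyl group. N2-C4 rises to a double bond and C4-N3 drops to a single bond, while C1-N9, triple on the left, is a ring bond on the right. The step drawn here, read from left to right, is a ring closure of an N-imidoyl nitrile imine to a 4H-1,2,4-triazole.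

We work on one set of structures: the saddle point and the minima on both sides come from an optimisation at B3LYP-D3(BJ)/def2-SVP, and each other level is a single point on those structures. What does each level make of the barrier, with the structures held as they are? How far does the number differ from one level to the next? The setting, unless another is named: electronic energy, B3LYP-D3(BJ)/def2-SVP, the gas phase, with a barrier measured from the reactant at its lowest located minimum.

We begin with the shifts, and the board starts with the level that carries the same basis set as the geometry's own: going from B3LYP-D3(BJ)/def2-SVP to B3LYP/def2-SVP//B3LYP-D3(BJ)/def2-SVP, in electronic energy in the gas phase, raises the barrier, counted from the reactant at its lowest located minimum, by 1.4 kcal/mol. Now we change both functional and basis set: going from B3LYP-D3(BJ)/def2-SVP to M06-2X/6-31G(d)//B3LYP-D3(BJ)/def2-SVP, in electronic energy in the gas phase, moves the barrier, counted from the reactant at its lowest located minimum, by 0.4 kcal/mol: the two values count as about the same. Then comes one more change of functional and basis set: going from B3LYP-D3(BJ)/def2-SVP to ωB97X-D/def2-TZVP//B3LYP-D3(BJ)/def2-SVP, in electronic energy in the gas phase, moves the barrier, counted from the reactant at its lowest located minimum, by 0.1 kcal/mol: the two values count as about the same.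

What are the barriers themselves? The board opens with a 6.2 kcal/mol barrier above the reactant at its lowest located minimum, in electronic energy at B3LYP-D3(BJ)/def2-SVP in the gas phase. Beside it we write a 7.6 kcal/mol barrier above the reactant at its lowest located minimum, in electronic energy at B3LYP/def2-SVP//B3LYP-D3(BJ)/def2-SVP in the gas phase. The next line holds a 6.6 kcal/mol barrier above the reactant at its lowest located minimum, in electronic energy at M06-2X/6-31G(d)//B3LYP-D3(BJ)/def2-SVP in the gas phase. Keeping that functional and taking another basis set, the calculation has a 7.2 kcal/mol barrier above the reactant at its lowest located minimum, in electronic energy at M06-2X/def2-TZVP//B3LYP-D3(BJ)/def2-SVP in the gas phase. The line for the remaining level holds a 6.1 kcal/mol barrier above the reactant at its lowest located minimum, in electronic energy at ωB97X-D/def2-TZVP//B3LYP-D3(BJ)/def2-SVP in the gas phase.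

Now the reaction energies. How much energy separates the open chain from the ring? The geometry's own level returns a reaction energy that comes to -48.2 kcal/mol between the reactant and the product, each at its lowest located minimum, in electronic energy at B3LYP-D3(BJ)/def2-SVP in the gas phase. Next to it stands a reaction energy that comes to -45.1 kcal/mol between the reactant and the product, each at its lowest located minimum, in electronic energy at B3LYP/def2-SVP//B3LYP-D3(BJ)/def2-SVP in the gas phase. The following line has a reaction energy that comes to -55.1 kcal/mol between the reactant and the product, each at its lowest located minimum, in electronic energy at M06-2X/6-31G(d)//B3LYP-D3(BJ)/def2-SVP in the gas phase. Below it we write a reaction energy that comes to -52.0 kcal/mol between the reactant and the product, each at its lowest located minimum, in electronic energy at M06-2X/def2-TZVP//B3LYP-D3(BJ)/def2-SVP in the gas phase. The board closes with a reaction energy that comes to -54.1 kcal/mol between the reactant and the product, each at its lowest located minimum, in electronic energy at ωB97X-D/def2-TZVP//B3LYP-D3(BJ)/def2-SVP in the gas phase.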